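In `C=C/[CH:3]=[CH:6]\[CH:2]=[C:4](\F)[CH2:9]CC>>C=C[CH2:3]/[CH:6]=[CH:2]\[C:4](F)=[CH:9]\CC`, a fluorine sits on C4, an ethyl group and H9 sit on C9, and a vinyl group sits on C3. The H9-C9 bond breaks and H9-C3 forms. C9-C4 and C2-C6 rise to double bonds, while C4-C2 and C6-C3 drop to single bonds. As drawn, from left to right, this step is a [1,5]-sigmatropic hydrogen shift.

The forecaster reasoned that stretching the carbon-hydrogen bond would make the step intrinsically slow. Fluorine on C4 should slightly help the delocalisation in the transition state, and the ethyl group on C9 should lower the barrier a little. One would expect a barrier a bit below that of the unsubstituted case. The forecaster reasoned that the vinyl group on C3 would become isolated in the product. That loss of one conjugative interaction should make the step slightly uphill.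

Now for the height of the climb. The level is ωB97M-V/def2-TZVP//B3LYP-D3(BJ)/def2-SVP in the gas phase and the energies are given in electronic energy, unless something else is named; a barrier is counted from the reactant at its lowest located minimum. The calculation finds a barrier in electronic energy above the reactant at its lowest located minimum at ωB97M-V/def2-TZVP//B3LYP-D3(BJ)/def2-SVP in the gas phase that comes to 44.0 kcal/mol. The blind forecast of 33.0 kcal/mol for the barrier in electronic energy above the reactant at its lowest located minimum at ωB97M-V/def2-TZVP//B3LYP-D3(BJ)/def2-SVP in the gas phase was 11.0 kcal/mol too low.

The same saddle point can be quoted in other kinds of energy. Zero-point energy brings a barrier in electronic energy with zero-point energy above the reactant at its lowest located minimum at ωB97M-V/def2-TZVP//B3LYP-D3(BJ)/def2-SVP in the gas phase that comes to 40.4 kcal/mol. Enthalpy comes next, with a barrier in enthalpy above the reactant at its lowest located minimum at ωB97M-V/def2-TZVP//B3LYP-D3(BJ)/def2-SVP in the gas phase that comes to 39.8 kcal/mol. Free energy then gives a barrier in free energy (harmonic, 1 atm) above the reactant at its lowest located minimum at ωB97M-V/def2-TZVP//B3LYP-D3(BJ)/def2-SVP in the gas phase that comes to 41.8 kcal/mol. The treatment of low modes after Grimme places the entropy of each vibration between that of a harmonic oscillator and that of a free rotor, nearer the rotor the softer the vibration, while zero-point energy and enthalpy stay harmonic. That treatment yields a barrier in free energy (low modes after Grimme, 1 atm) above the reactant at its lowest located minimum at ωB97M-V/def2-TZVP//B3LYP-D3(BJ)/def2-SVP in the gas phase that comes to 41.2 kcal/mol. The other standard state gives a barrier in free energy (harmonic, 1 M) above the reactant at its lowest located minimum at ωB97M-V/def2-TZVP//B3LYP-D3(BJ)/def2-SVP in the gas phase that comes to 41.8 kcal/mol and a barrier in free energy (low modes after Grimme, 1 M) above the reactant at its lowest located minimum at ωB97M-V/def2-TZVP//B3LYP-D3(BJ)/def2-SVP in the gas phase that comes to 41.2 kcal/mol.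

The level of theory is the next thing to vary. With the saddle point and the minima on both sides kept as optimised at B3LYP-D3(BJ)/def2-SVP, the barrier in electronic energy above the reactant at its lowest located minimum in the gas phase comes to 41.8 kcal/mol at B3LYP-D3(BJ)/def2-SVP, 44.9 kcal/mol at M06-2X/def2-TZVP, 43.8 kcal/mol at ωB97X-D/6-311+G(d,p), 42.6 kcal/mol at ωB97X-D/def2-SVP and 44.0 kcal/mol at ωB97M-V/def2-TZVP. Set against B3LYP-D3(BJ)/def2-SVP, M06-2X/def2-TZVP//B3LYP-D3(BJ)/def2-SVP raises the barrier, counted from the reactant at its lowest located minimum, by 3.1 kcal/mol, both in electronic energy in the gas phase. Likewise, set against B3LYP-D3(BJ)/def2-SVP, ωB97X-D/6-311+G(d,p)//B3LYP-D3(BJ)/def2-SVP raises the barrier, counted from the reactant at its lowest located minimum, by 2.0 kcal/mol, both in electronic energy in the gas phase. In the third comparison, set against B3LYP-D3(BJ)/def2-SVP, ωB97X-D/def2-SVP//B3LYP-D3(BJ)/def2-SVP moves the barrier, counted from the reactant at its lowest located minimum, by 0.8 kcal/mol, which counts as about the same, both in electronic energy in the gas phase.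

Continuum models of the medium come last. Going from the gas phase to a conductor-like polarizable continuum model of acetonitrile at B3LYP-D3(BJ)/def2-SVP, in electronic energy, raises the barrier, counted from the reactant at its lowest located minimum, by 1.1 kcal/mol, and going from the gas phase to the SMD (solvation model based on density) continuum model of acetonitrile at B3LYP-D3(BJ)/def2-SVP, in electronic energy, raises the barrier, counted from the reactant at its lowest located minimum, by 1.3 kcal/mol. Going from the gas phase to a conductor-like polarizable continuum model of toluene at B3LYP-D3(BJ)/def2-SVP, in electronic energy, moves the barrier, counted from the reactant at its lowest located minimum, by 0.6 kcal/mol, which counts as about the same, and going from the gas phase to the SMD (solvation model based on density) continuum model of toluene at B3LYP-D3(BJ)/def2-SVP, in electronic energy, moves the barrier, counted from the reactant at its lowest located minimum, by 0.6 kcal/mol, which counts as about the same.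

What remains is where the step leads. The step has a -0.4 kcal/mol reaction energy in electronic energy between the minima at the two ends of the path at ωB97M-V/def2-TZVP//B3LYP-D3(BJ)/def2-SVP in the gas phase. The calculation also shows a 1.5 kcal/mol reaction energy in electronic energy between the minima at the two ends of the path at B3LYP-D3(BJ)/def2-SVP in the gas phase. The step further has a 5.9 kcal/mol reaction energy in electronic energy between the separate, relaxed molecules of the two sides at ωB97M-V/def2-TZVP//B3LYP-D3(BJ)/def2-SVP in the gas phase. The blind forecast of 3.0 kcal/mol for the reaction energy in electronic energy between the separate, relaxed molecules of the two sides at ωB97M-V/def2-TZVP//B3LYP-D3(BJ)/def2-SVP in the gas phase was 2.9 kcal/mol too low.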